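How high is the barrier that the saturated carbon ring of this ester must cross? The drawing sets out the molecule: `COC(=O)[C@@H:4](Sc1cnc(NC(C)=O)s1)[CH:3]1[CH2:5][CH2:7][CH2:2][CH2:1][CH2:6]1`. The neural network potential OrbMol v2 gave energies and coordinates. The moving part is the ring C3-C6-C1-C2-C7-C5, in which every carbon except C3 carries two hydrogens. The motion is a cyclohexane ring leaving its chair. C3 holds the ring's only substituent through the bond C3-C4, and C5 and C6 stand beside it in the ring. C4 bears a hydrogen, a methyl ester and a sulfur atom, and that sulfur leads on to a thiazole ring with an acetylated amino group. The drawing is silent on the shape of the ring, and several questions remain. Where does C4 stand on C3 in the chair? What shape does the ring reach at the far end of the path? How deep is its pucker at each point? How far above the start do the saddle point and the second minimum lie? In the chair, C4 on C3 is equatorial. From the chair the ring passes to a twist-boat. The ring's puckering amplitude reads 0.59 Å in the transition structure, against 0.58 Å in the chair and 0.80 Å in the twist-boat. The potential approximates ωB97M-V with def2-TZVPD. The energies along the path can now be read in order. The measure is gas-phase electronic energy, from the first minimum. The path from the chair crosses a saddle point 11.1 kcal/mol above the start. The path started from one initial conformer. The second minimum sits 5.3 kcal/mol above the first, which leaves a barrier of 5.8 kcal/mol for the way back. This is the first leg of a ring inversion; the way on to the other chair was not computed.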